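Put yourselves where the forecaster stood. It could see the structures, the bonds that change, the level and the medium, and it could see no number from the calculation. You start from the same place, so here is the step: `C[B:7](C)[CH2:3]/[CH:8]=[CH:4]\CC#N>>C[B:7](C)[C@H:4](CC#N)[CH:8]=[CH2:3]`. The step drawn here, read from left to right, is a 1,3-borotropic shift of an allylboron compound.

Read the labels with me. B7 carries two methyl groups and is joined to C3 on the left. C3 is joined to C8, and C8 is double-bonded to C4, which bears a methylene group with the cyano group on it. On the right, B7 sits on C4 and the double bond lies between C3 and C8. So B7-C4 forms, B7-C3 breaks, C3-C8 rises to a double bond and C8-C4 drops to a single bond.

What can you reason from that alone? The forecaster pictured the empty p orbital on boron overlapping with the pi bond, with B7, C3, C8 and C4 in one compact cycle. The forecaster reasoned that one boron-carbon bond would be exchanged for another of the same kind, and that this exchange should come easily. The forecaster judged that the chain on C4 would change the electronics little. It expected the product to be slightly less stable than the reactant because boron would move from a primary to a secondary carbon and the alkene would become terminal. That cost should lift the barrier slightly. The forecaster concluded that both boron-carbon bonds would be partial at the transition state, with B7-C3 somewhat shorter than B7-C4 and the transition state central. The forecaster guessed one figure for the barrier and one for each of those two distances.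

Now you open the calculation. What follows is electronic energy at M06-2X/def2-TZVP on geometries from B3LYP-D3(BJ)/def2-SVP in the gas phase wherever nothing else is named, with each barrier counted from the reactant at its lowest located minimum. Across the whole step you have a reaction energy of 2.0 kcal/mol in electronic energy between the separate, relaxed molecules of the two sides at M06-2X/def2-TZVP//B3LYP-D3(BJ)/def2-SVP in the gas phase. And how high is the climb? It comes out as a 14.7 kcal/mol barrier in electronic energy above the reactant at its lowest located minimum at M06-2X/def2-TZVP//B3LYP-D3(BJ)/def2-SVP in the gas phase. The blind forecast of 16.0 kcal/mol for the barrier in electronic energy above the reactant at its lowest located minimum at M06-2X/def2-TZVP//B3LYP-D3(BJ)/def2-SVP in the gas phase lies 1.3 kcal/mol over the calculated value and counts as a hit.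

The saddle point itself has a single imaginary frequency of 242i cm-1, and the path runs in one stage.

What do the distances look like? For the forming bond, the optimised structures give a B7-C4 distance of 1.60 Å at the product end of the path and a B7-C4 distance of 1.89 Å at the transition state. The forecast of 2.22 Å for B7-C4 is 0.33 Å longer than the calculated value. The bond that breaks has a B7-C3 distance of 1.59 Å at the reactant end of the path and a B7-C3 distance of 1.80 Å at the transition state. The forecast of 2.12 Å for B7-C3 is 0.32 Å longer than the calculated value. And the motion across the saddle point? Of the stretching of the two forming and breaking bonds in the imaginary mode, B7-C4 makes up 65%.

Now turn to the electrons. Bond orders are Wiberg bond orders in the IAO basis and charges are IAO charges, at B3LYP-D3(BJ)/def2-SVP. Boron carries a charge of 0.35 e on B7 at the reactant end of the path and then a charge of 0.18 e on B7 at the transition state. The carbon that loses boron holds a charge of -0.39 e on C3 at the reactant end of the path and then a charge of -0.32 e on C3 at the transition state. The carbon that receives boron holds a charge of -0.15 e on C4 at the reactant end of the path and then a charge of -0.15 e on C4 at the transition state.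

How do the bonds themselves stand? The two bonds to boron show a bond order of 0.54 for B7-C4 and a bond order of 0.61 for B7-C3. The carbon frame shows a bond order of 1.26 for C3-C8 and a bond order of 1.28 for C8-C4. How far has each bond to boron come? B7-C4 has made 56% of its change in bond order, while B7-C3 has made 38% of its change in bond order. At the transition state, B7-C4 is further along than B7-C3. On average the two forming and breaking bonds stand at 47% of their change in bond order at the transition state. That brings you to the look of the transition state as a whole: the blind forecast that the transition state would be central holds: the saddle point is central.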